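The bonds we have to make and break come straight off the board: `CO[B:6](OC)[CH2:5][C:1]#[C:4]C.C[CH:7]=[O:3]>>CO[B:6](OC)[O:3][C@H:7](C)[C:4](C)=[C:1]=[CH2:5]`. Two bonds form, C4-C7 and B6-O3, and one breaks, C5-B6. Around them the drawing changes as well: C1-C5 rises to a double bond, O3-C7 drops to a single bond, and C4-C1 is drawn triple on the left and double on the right.

Let us walk around the structures. On the left, B6 carries two methoxy groups and the methylene carbon C5, and C5 is joined to C1 of the triple bond. C4, at the other end of that triple bond, carries a methyl group. In the aldehyde, C7 carries a methyl group and a hydrogen, and O3 is its carbonyl oxygen. On the right, B6 is bonded to O3 and keeps both methoxy groups, C7 is joined to C4, and C5, C1 and C4 stand in a chain of two double bonds.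

The step drawn here, read from left to right, is a propargylboration of an aldehyde, in which the far end of the triple bond takes the carbonyl carbon over a ring of six.

Going round the ring at the saddle point, we meet B6, O3, C7, C4, C1 and C5. We locate that saddle point and the minima on both sides at B3LYP-D3(BJ)/def2-SVP. Every other level we discuss is a single point on those geometries. So what is open? How high does the barrier stand at the level of the geometry? What does a change to B3LYP-D3(BJ)/6-31G(d) do to it, and what does a change to B3LYP-D3(BJ)/def2-TZVP do? And what is the reaction energy at each of the three?

For the board, energies are given in electronic energy at B3LYP-D3(BJ)/def2-SVP in the gas phase, unless something else is named, and a barrier is counted from the separated molecules.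

We take the shifts one basis set at a time. Set against B3LYP-D3(BJ)/def2-SVP, B3LYP-D3(BJ)/6-31G(d)//B3LYP-D3(BJ)/def2-SVP moves the barrier, counted from the separated molecules, by 0.0 kcal/mol, which counts as about the same, both in electronic energy in the gas phase. Now the second single point. Set against B3LYP-D3(BJ)/def2-SVP, B3LYP-D3(BJ)/def2-TZVP//B3LYP-D3(BJ)/def2-SVP raises the barrier, counted from the separated molecules, by 5.9 kcal/mol, both in electronic energy in the gas phase.

With the shifts written up, we turn to the barriers themselves, in the same order, with the level of the geometry at the head of the row. The barrier in electronic energy above the separated molecules in the gas phase, always with the saddle point and the minima on both sides as optimised at B3LYP-D3(BJ)/def2-SVP, comes to 3.2 kcal/mol at B3LYP-D3(BJ)/def2-SVP, 3.2 kcal/mol at B3LYP-D3(BJ)/6-31G(d) and 9.1 kcal/mol at B3LYP-D3(BJ)/def2-TZVP.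

Now the reaction energies, in the same order of levels. We start the row with a -44.5 kcal/mol reaction energy in electronic energy between the separate, relaxed molecules of the two sides at B3LYP-D3(BJ)/def2-SVP in the gas phase. Beside it we write a -44.3 kcal/mol reaction energy in electronic energy between the separate, relaxed molecules of the two sides at B3LYP-D3(BJ)/6-31G(d)//B3LYP-D3(BJ)/def2-SVP in the gas phase. The row closes with a -39.3 kcal/mol reaction energy in electronic energy between the separate, relaxed molecules of the two sides at B3LYP-D3(BJ)/def2-TZVP//B3LYP-D3(BJ)/def2-SVP in the gas phase.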